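Look at the reaction on the board, and start with what sits on the atoms that react: `O=[C:3]=[CH:7]F.N#Cc1cccc([CH:4]=[O:9])c1>>N#Cc1cccc([C@H:4]2[C@@H:7](F)[C:3](=O)[O:9]2)c1`. Which groups do you find there? On the left stands `O=[C:3]=[CH:7]F`, a ketene. Its C7 carries a fluorine and a hydrogen, and its C3 carries an oxygen, with a double bond from C7 to C3 and another from C3 to that oxygen. The partner is `N#Cc1cccc([CH:4]=[O:9])c1`, an aromatic aldehyde. Its carbonyl carbon is C4, double-bonded to O9, and C4 bears a hydrogen and a benzene ring. That benzene ring also holds a cyano group, meta to the carbon that carries C4. So the cyano group sits on no reacting atom and on no atom next to one.

As drawn, from left to right, this step is a [2+2] cycloaddition of a ketene with a carbonyl compound to a beta-lactone.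

What has to happen between the labelled atoms? Two bonds form. The new bond C7-C4 joins the fluorine-bearing carbon of the ketene to the carbonyl carbon of the aldehyde. The new bond C3-O9 joins the central carbon of the ketene to the aldehyde oxygen. Does anything break? As drawn, no bond between these four atoms is lost outright. C7-C3 drops to a single bond, and C4-O9 drops to a single bond.

What does each atom carry in the product? C7 keeps its fluorine and its hydrogen, and it is now bonded to both C3 and C4. C4 keeps its hydrogen and its benzene ring, and it is now bonded to both C7 and O9. C3 keeps the oxygen it came with, still as a carbonyl group, so its neighbours are C7, O9 and that oxygen. C4 and C7 each carry four different groups, and the product is drawn with a defined configuration at both.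

The product holds a four-membered ring, with the cyanophenyl group hanging from it. Walk round that ring and you meet C4, C7, C3 and O9, and then you are back at C4.

A bond's progress is the share made of its change in Wiberg bond order from end to end of the path; the energies, electronic, in the gas phase, at B3LYP-D3(BJ)/def2-SVP, count from the complex of the two partners. 14.7 kcal/mol is the barrier, -33.0 kcal/mol the reaction energy. The saddle point in numbers: C7-C4 2.46 Å (bond order 0.20) and C3-O9 1.79 Å (bond order 0.42). The 342 steps of its class, computed alike, have a median of 34% for how far the two forming bonds have come at the saddle point, and eight of ten lie between 29% and 41%; here it is 31% on the mean: this step lies inside that span. Cut in two at their median reaction energy, -30.7 kcal/mol, these steps part so: the more downhill half has its saddle points at a median of 32%, the other half at 36%: 4 points apart, the more downhill half the less far along, but step by step the tie is weak (a correlation of +0.33 between reaction energy and progress; under +0.50): in this class the two halves do not part clearly; this step is of the more downhill half. Its class beside two others computed alike, in the order of their median reaction energies; each gives that median and the median of how far the bonds have come at the saddle points: 196 steps of the kind a retro-Diels-Alder loss of dinitrogen from the bicyclic adduct of an azine and an alkene: -35.2 kcal/mol, 39%; this step's own class, 342 steps: -30.7 kcal/mol, 34%; 42 steps of the kind a Chugaev elimination: +2.6 kcal/mol, 45%. Within 7 points of the median of this step's class: there lie eight of ten or more of its steps, and so much a next step of the class has to allow for.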